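I begin with what is drawn: `C=C1[C@@H](C)C[C@@H](OC(=O)/C=C/c2ccccc2)[C@@]2(C)[C@H]1CC=C(CO)[C@@H]2C[OH:1].CC(C)[C:3](=O)[n+:6]1ccc(N2CCCC2)cc1.CC(=O)[O-:9]>>C=C1[C@@H](C)C[C@@H](OC(=O)/C=C/c2ccccc2)[C@@]2(C)[C@H]1CC=C(CO)[C@@H]2C[O:1][C:3](=O)C(C)C.CC(=O)[OH:9].c1c[n:6]ccc1N1CCCC1`. I read the left side. The substrate carries two hydroxyl groups, and a label marks the one with O1, whose hydrogen I call H1. The isobutyryl pyrrolidinopyridinium has C3 bonded to the ring nitrogen N6, and N6 bears the positive charge. The acetate bears the negative charge on O9. Now I read across the arrow. O1-C3 forms and H1-O9 forms. C3-N6 breaks and O1-H1 breaks.

The change drawn is an acyl transfer from an acyl pyridinium ion to an alcohol, with a carboxylate taking the proton.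

What would somebody expect from this alone? The forecaster was shown the drawings, the changing bonds, the method and what was asked, and no number. The forecaster reasoned that O1 would attack C3 as the acetate took H1 and N6 left. The forecaster thought the pyrrolidine ring would stabilise the cation and make C3 less electrophilic. It judged that the neutral pyridine would be a good leaving group all the same. The forecaster expected some cost for the approach of O1 to C3. In the gas phase the reactants should be a tightly bound ion pair. That pair should have to give up some electrostatic attraction and reorganise. Acetate should be a strong base in the gas phase, and it should make removal of H1 easy. The forecaster concluded that these opposing points would set the height of the barrier. It expected C3-N6 to be clearly stretched at the transition state. It expected O1-C3 to have a similar length there. It pictured a good nucleophile and a good leaving group acting together.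

Now I turn to the calculation. Both energies and geometries were produced by the neural network potential OrbMol v2. The potential stands in for ωB97M-V with def2-TZVPD. Electronic energies were corrected by a small network taught on related steps at the potential's target DFT level. Barriers are counted from the minimum on the reactant side, in gas-phase electronic energy; at the reactant end the molecules form one complex.

How high is the step? The computation shows a barrier that comes to 7.8 kcal/mol. The blind guess of 14.0 kcal/mol for the barrier proved 6.2 kcal/mol too high. I note the energy balance of the whole step too, which is a -10.4 kcal/mol reaction energy from the first minimum to the last, with the products together as one complex. The barrier is counted from one conformer and arrangement of the partners, and a lower one may exist.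

Next comes the transition state itself. I take the proton first. In the reactant I read O1-H1 measuring 1.00 Å in the path's first minimum, and the saddle point shows O1-H1 at 1.22 Å at the saddle. Now H1-O9. The saddle point has H1-O9 at 1.19 Å at the saddle point, and the product has H1-O9 of length 0.99 Å at the path's product end.

I want bond orders as well. GFN2-xTB yielded the Wiberg bond orders. Around H1 I find a bond order of 0.38 for O1-H1 at the saddle and a bond order of 0.45 for H1-O9. Around C3 I find a bond order of 0.47 for O1-C3 and a bond order of 0.77 for C3-N6.

Now the two lengths at C3. The product has an O1-C3 separation of 1.36 Å at the product end, and the saddle point has an O1-C3 length of 1.78 Å at the saddle. The guess of 1.75 Å for O1-C3 turned out 0.03 Å too short. That leaves C3-N6. The reactant has C3-N6 measuring 1.48 Å at the start of the path, and the saddle point has C3-N6 of length 1.56 Å at the saddle. The forecast of 1.75 Å for C3-N6 ended up 0.19 Å too long. Zero-point energy is missing from the electronic energies, while a hydrogen moves in this step. Not drawn is a hydrogen bond at all three points, from a hydroxyl hydrogen that stays on its atom to O9. The path ends with the pyridine off the carbon, and a shallow adduct in between cannot be ruled out at the reference level.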